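Let us put the step on the board: `O=c1n(ccc([nH]1)=O)[C@@H]1O[C@@](CO)(C[CH:7]=[CH2:5])[C@@H](O)[C@H]1O.C1C([C:8]#[N+:2][O-:9])CCCC1>>O=c1n(ccc([nH]1)=O)[C@H]1[C@H](O)[C@H](O)[C@](CO)(C[C@H:7]2[CH2:5][C:8](=[N:2][O:9]2)C2CCCCC2)O1`. On the left, C7 carries a methylene group, and that methylene ties C7 to the ring carbon of the substrate that also bears the hydroxymethyl group. C5 is the terminal carbon of the alkene, with only hydrogens on it. In the cyclohexyl nitrile oxide, C8 bears the cyclohexyl ring and N2, and O9 sits on N2 alone.

Read left to right, the step is a cycloaddition of a nitrile oxide to a terminal alkene.

Comparing the two sides of the board, we see that C5-C8 forms, C7-O9 forms, and a new ring closes through C5, C7, O9, N2 and C8. C5-C7 becomes single, and C8-N2 drops to a double bond. OrbMol v2 (a neural network potential) produced both geometries and energies. The potential approximates ωB97M-V with def2-TZVPD. A small network trained on related steps at the potential's target DFT level corrected both geometries and energies.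

How long are the new bonds at the transition state? The optimised structure has lengths of 2.16 Å for C5-C8 and 2.25 Å for C7-O9 at the saddle point. For comparison, we write beside them C5-C8 at 1.51 Å at the end of the path and C7-O9 at 1.45 Å at the path's product end.

Now a word on our scale: GFN2-xTB yielded both the charges and the Wiberg bond orders. How far have the new bonds come, and what is left of C5-C7, C8-N2 and N2-O9? The new bonds carry a bond order of 0.28 for C5-C8 in the transition structure and a bond order of 0.20 for C7-O9. The bonds that the partners bring show a bond order of 1.66 for C5-C7, a bond order of 2.10 for C8-N2 and a bond order of 1.36 for N2-O9.

Which way does charge go between the partners? The substrate has given up electron density at the transition state, and the cyclohexyl nitrile oxide has taken up electron density at the transition state.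

How high is this transition state, and where does the step finish? For the energies on our board, gas-phase electronic energy is meant, measured from the partners' complex. The calculation gives the step a barrier of 19.9 kcal/mol. For the product side, the computed figure is a reaction energy of -40.8 kcal/mol, between the two end minima. The start is one located arrangement of the partners, in one conformer, which need not be the lowest. A hydrogen bond that is not drawn joins a hydroxyl hydrogen of the substrate to O9 at the start.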